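`C[CH:3]=[N+:8]=[N-:7].C[C:9]#[C:5]C(F)(F)F>>C[C@H:3]1[N:8]=[N:7][C:5](C(F)(F)F)=[C:9]1C`

`C[CH:3]=[N+:8]=[N-:7].CS[C:5]#[C:9]C>>CS[C:5]1=[C:9](C)[C@@H:3](C)[N:8]=[N:7]1`

The pair shown is made of two reactions of a single class: from left to right as drawn, a 1,3-dipolar cycloaddition of a diazo compound to an alkyne each time.

Same in both the trifluoromethyl member and the methylthio member: the left-hand side has the diazo compound `C[CH:3]=[N+:8]=[N-:7]`, with a methyl group on C3, the formal plus charge on N8 and the formal minus charge on N7, next to an alkyne with a methyl group on C9. For the trifluoromethyl member that alkyne is `C[C:9]#[C:5]C(F)(F)F`; for the methylthio member it is `CS[C:5]#[C:9]C`. The right-hand side is one molecule each time: `C[C@H:3]1[N:8]=[N:7][C:5](C(F)(F)F)=[C:9]1C` for the trifluoromethyl member, `CS[C:5]1=[C:9](C)[C@@H:3](C)[N:8]=[N:7]1` for the methylthio member. Each has a ring of five atoms, running C3, N8, N7, C5, C9 and back to C3. Bond changes are the same for both. New on the right-hand side: C3-C9 and N7-C5. C3-N8 drops to a single bond, C9-C5 drops from a triple to a double bond, and the formal charges on N8 and N7 are gone. The one group changed is the one on C5: trifluoromethyl in one member, methylthio, attached through sulfur, in the other. On both sides it sits directly on C5, an atom whose bonds change: an alkyne carbon on the left-hand side, a ring carbon bonded to N7 on the right-hand side.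

The four numbers rest on the structures optimised at B3LYP-D3(BJ)/def2-SVP; right-hand side less left-hand side, taken between the separate, relaxed molecules of the two sides: that is either member's reaction energy; only the level changes; the reaction energies stay electronic and in the gas phase; a difference of 1.0 kcal/mol or less is too close to call; above that, the lower reaction energy is the more negative or less positive one.

The trifluoromethyl member's reaction energy at B3LYP/def2-SVP amounts to -50.1 kcal/mol, the methylthio member's to -48.3 kcal/mol: the trifluoromethyl member is lower in reaction energy by 1.8 kcal/mol.

At B3LYP-D3(BJ)/def2-SVP the trifluoromethyl member shows a reaction energy of -57.0 kcal/mol, the methylthio member one of -55.9 kcal/mol; the trifluoromethyl member's reaction energy is the lower of the two, by 1.1 kcal/mol.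

The difference, the methylthio member's reaction energy less the trifluoromethyl member's, is itself a reaction energy: that of a formal exchange, the methylthio member's reaction run forwards and the trifluoromethyl member's run backwards.

On going from B3LYP/def2-SVP to B3LYP-D3(BJ)/def2-SVP the reaction energy of the trifluoromethyl member shifts by -6.9 kcal/mol, the one of the methylthio member by -7.6 kcal/mol; with its sign, the difference is +1.8 kcal/mol before and +1.1 kcal/mol after the change, 0.7 kcal/mol apart.

For this class the count runs over 329 pairs, which draw on 315 reactions: a pair's difference changes by a median of 0.7 kcal/mol, against 6.8 kcal/mol for a reaction energy alone, both as sizes; in eight pairs out of ten the change is 1.7 kcal/mol or less; a lower member is named at B3LYP/def2-SVP in 241 pairs; at B3LYP-D3(BJ)/def2-SVP that member stays lower in 218, gives way in 5, and the call is too close in 18; this pair was itself counted.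

If the pair is a new one of this class, carry the difference at B3LYP/def2-SVP over unchanged; eight times out of ten the difference at B3LYP-D3(BJ)/def2-SVP lies within 1.7 kcal/mol of that; the lower member stays the lower in 218 of 241 pairs that can be ranked; one reaction energy alone shifts by 6.8 kcal/mol in the median, at least double the 0.7 kcal/mol of a difference; the accuracy of either level is not what these counts test.

For this pair the rule is off by 0.7 kcal/mol, a miss within the 1.7 kcal/mol that covers eight pairs in ten; and the trifluoromethyl member keeps the lower reaction energy from B3LYP/def2-SVP to B3LYP-D3(BJ)/def2-SVP.

How often such an estimate holds was counted on some computed cases of the class; for further cases it may hold less often.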